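In `c1ccc(/[CH:2]=[CH:6]/[CH2:7][S:5][C:1]#[N:4])nc1>>c1ccc([C@H:2]([N:4]=[C:1]=[S:5])[CH:6]=[CH2:7])nc1`, the bond N4-C2 has to form and the bond S5-C7 has to break. N4 is the nitrogen of the cyano group, and C2 is the carbon that carries the pyridine ring. As drawn, C1-S5 rises to a double bond and N4-C1 drops to a double bond. C7-C6 rises to a double bond and C6-C2 drops to a single bond.

The step drawn here, read from left to right, is a [3,3]-sigmatropic rearrangement of an allylic cyanate or thiocyanate to an isocyanate or isothiocyanate.

The saddle point and the minima on both sides were optimised at B3LYP-D3(BJ)/def2-SVP, and at that saddle point the reacting atoms form a ring of six atoms. How high is the barrier? For what comes, unless the sentence names something else, read every energy as electronic energy at B3LYP-D3(BJ)/def2-SVP in the gas phase and every barrier as measured from the reactant at its lowest located minimum. The calculation assigns this step a barrier that comes to 18.2 kcal/mol above the reactant at its lowest located minimum, in electronic energy at B3LYP-D3(BJ)/def2-SVP in the gas phase.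

What do the other levels give on those structures? The first single point, with a new basis set, yields a barrier that comes to 19.3 kcal/mol above the reactant at its lowest located minimum, in electronic energy at B3LYP-D3(BJ)/def2-TZVP//B3LYP-D3(BJ)/def2-SVP in the gas phase. A second single point, on that basis set with a new method, brings a barrier that comes to 26.7 kcal/mol above the reactant at its lowest located minimum, in electronic energy at M06-2X/def2-TZVP//B3LYP-D3(BJ)/def2-SVP in the gas phase. Back on the basis set of the optimisation, the third single point yields a barrier that comes to 21.8 kcal/mol above the reactant at its lowest located minimum, in electronic energy at PBE0-D3(BJ)/def2-SVP//B3LYP-D3(BJ)/def2-SVP in the gas phase. The fourth brings a barrier that comes to 25.7 kcal/mol above the reactant at its lowest located minimum, in electronic energy at ωB97X-D/def2-SVP//B3LYP-D3(BJ)/def2-SVP in the gas phase.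

What separates the two ends of the step, `N#CSC/C=C/c1ccccn1` and `C=C[C@@H](N=C=S)c1ccccn1`? The optimisation's own level comes with a -6.4 kcal/mol reaction energy between the reactant and the product, each at its lowest located minimum, in electronic energy at B3LYP-D3(BJ)/def2-SVP in the gas phase. The first single point has a -2.1 kcal/mol reaction energy between the reactant and the product, each at its lowest located minimum, in electronic energy at B3LYP-D3(BJ)/def2-TZVP//B3LYP-D3(BJ)/def2-SVP in the gas phase. Next comes a -1.9 kcal/mol reaction energy between the reactant and the product, each at its lowest located minimum, in electronic energy at M06-2X/def2-TZVP//B3LYP-D3(BJ)/def2-SVP in the gas phase. The third single point has a -7.6 kcal/mol reaction energy between the reactant and the product, each at its lowest located minimum, in electronic energy at PBE0-D3(BJ)/def2-SVP//B3LYP-D3(BJ)/def2-SVP in the gas phase. The fourth closes the series with a -7.2 kcal/mol reaction energy between the reactant and the product, each at its lowest located minimum, in electronic energy at ωB97X-D/def2-SVP//B3LYP-D3(BJ)/def2-SVP in the gas phase.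

One question remains: how far does each barrier stand from the one at the level of the optimisation? For the first single point, set against B3LYP-D3(BJ)/def2-SVP, B3LYP-D3(BJ)/def2-TZVP//B3LYP-D3(BJ)/def2-SVP raises the barrier, counted from the reactant at its lowest located minimum, by 1.1 kcal/mol; both barriers are in electronic energy in the gas phase. For the second, set against B3LYP-D3(BJ)/def2-SVP, M06-2X/def2-TZVP//B3LYP-D3(BJ)/def2-SVP raises the barrier, counted from the reactant at its lowest located minimum, by 8.5 kcal/mol; both barriers are in electronic energy in the gas phase. For the third, set against B3LYP-D3(BJ)/def2-SVP, PBE0-D3(BJ)/def2-SVP//B3LYP-D3(BJ)/def2-SVP raises the barrier, counted from the reactant at its lowest located minimum, by 3.6 kcal/mol; both barriers are in electronic energy in the gas phase. And for the fourth, set against B3LYP-D3(BJ)/def2-SVP, ωB97X-D/def2-SVP//B3LYP-D3(BJ)/def2-SVP raises the barrier, counted from the reactant at its lowest located minimum, by 7.5 kcal/mol; both barriers are in electronic energy in the gas phase.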